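Read as drawn, the two reactants are `C[CH:8]=[CH2:4]` and `C=N[CH:6](C)[CH:5]=[C:3]=C`. In the first, C8 carries a methyl group and C4 is the unsubstituted methylene end of the double bond. In the second, C6 bears the hydrogen H6, a methyl group and the nitrogen of an imine. Its neighbour C5 is joined by a double bond to C3, and C3 is the middle carbon of an allene. The product is `C=N/[C:6](C)=[CH:5]\[C:3](=C)[CH:8](C)[CH3:4]`. Two bonds form, C4-H6 and C8-C3, and one bond, C6-H6, breaks. C6-C5 rises to a double bond, whereas C3-C5 drops to a single bond and C8-C4 drops to a single bond. The atoms H6, C6, C5, C3, C8 and C4 make up a ring of six atoms in the transition state.

The forecaster reasoned that a hydrogen shift of this pericyclic type would pass through a single transition state with no intermediate. It reasoned that propene, having no withdrawing group on its double bond, should be a poor partner and that the barrier should therefore be high. The forecaster thought that loss of the cumulated double bond and the new conjugation with the imine would ease the climb somewhat. The forecaster judged the driving force to be moderate, so it expected a central transition state. On the hydrogen transfer, the forecaster argued that C6-H6 would have to lengthen before H6 came within bonding reach of C4, so that the breaking bond should change before the forming one.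

Two conventions are needed to follow the path: barriers are counted from the complex of the two partners; unless something else is named they are given in electronic energy, in the gas phase, at B3LYP-D3(BJ)/def2-SVP, and by bond order is meant the Wiberg bond order in the IAO basis. At the reactant end of the path the matters of interest are the position of H6 between its two carbons and the separation of C8 from C3: 1% into the stretch of the path in which the bonds change, the electronic energy at B3LYP-D3(BJ)/def2-SVP in the gas phase stands at 13.1 kcal/mol above the complex of the two partners; C4-H6 is 1.92 Å long (bond order 0.06), C8-C3 is 2.71 Å long (0.04), C6-H6 is 1.11 Å long (0.86).

The next question is where the top of the profile lies, and the calculation locates it as follows: the transition state lies at 51% of the stretch of the path in which the bonds change. The climb comes out in the calculation as a barrier of 30.8 kcal/mol in electronic energy above the complex of the two partners at B3LYP-D3(BJ)/def2-SVP in the gas phase. On the same geometries the calculation gives a barrier of 38.7 kcal/mol in electronic energy above the complex of the two partners at ωB97M-V/def2-TZVP//B3LYP-D3(BJ)/def2-SVP in the gas phase. On the height: the blind forecast of 31.0 kcal/mol for the barrier in electronic energy above the complex of the two partners at B3LYP-D3(BJ)/def2-SVP in the gas phase came out 0.2 kcal/mol too high, which counts as a hit. On the position of the saddle point: the blind forecast that the transition state would be central does not hold: judged by how far the bond changes have come, the transition state is early.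

How do the three bonds stand relative to one another at the saddle point? For the two forming bonds, at the transition state, C4-H6 and C8-C3 are about equally far along. For the breaking bond and the new carbon-carbon bond, at the transition state, C6-H6 and C8-C3 are about equally far along. On the sequence of the two bonds to H6: the blind forecast that C6-H6 would change before C4-H6 along the path stays open: the calculation does not settle it. On the number of stages: the forecast that the path would run in one stage holds: the path runs in one stage.

What remains is the product end, where H6 and the C8-C3 contact are again the things to inspect: 100% into the stretch of the path in which the bonds change, the electronic energy at B3LYP-D3(BJ)/def2-SVP in the gas phase stands at -13.4 kcal/mol above the complex of the two partners; C4-H6 is 1.09 Å long (bond order 0.93), C8-C3 is 1.70 Å long (0.91), C6-H6 is 1.96 Å long (0.03).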